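All four paths start from the same two molecules, the dipole `C/[N+:8]([CH2-:2])=[CH:1]/[C:6](C)=O` and propene, `C[CH:4]=[CH2:3]`. In the dipole, C2 is a methylene end on N8, and C1 is joined to N8 by a double bond. C1 also carries the acetyl group through C6, and N8 carries a methyl group. In propene, C3 is the bare methylene end and C4 bears the methyl group. Each end of the dipole takes one carbon of the alkene, and C3-C4 and C1-N8 each drop to a single bond. Each path ends in a ring of five atoms, four carbons and one nitrogen.

The fork lies in which carbon meets which. With the substituted carbons bonded, C1-C4 and C2-C3 form: `C/[N+:8]([CH2-:2])=[CH:1]/[C:6](C)=O.C[CH:4]=[CH2:3]>>C[N:8]1[CH2:2][CH2:3][C@H:4](C)[C@H:1]1[C:6](C)=O`. With the substituted carbons apart, C1-C3 and C2-C4 form: `C/[N+:8]([CH2-:2])=[CH:1]/[C:6](C)=O.C[CH:4]=[CH2:3]>>C[N:8]1[CH2:2][C@@H:4](C)[CH2:3][C@@H:1]1[C:6](C)=O`.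

Each pairing goes by two names, endo and exo. In the endo form the methyl group on the alkene points to the side of the dipole's middle atom, and in the exo form it points away from it. With the substituted carbons bonded, the exo path leads to `CC(=O)[C@@H]1[C@H](C)CCN1C` and the endo path to `CC(=O)[C@@H]1[C@@H](C)CCN1C`.

How far have the new bonds come at each transition state? How high is each barrier? Do the barriers single out one path? Bond orders are Wiberg bond orders in the IAO basis and charges are IAO charges, at B3LYP-D3(BJ)/def2-SVP. Here the level is ωB97M-V/def2-TZVP//B3LYP-D3(BJ)/def2-SVP in the gas phase, energies are told in electronic energy and a barrier is measured from the separated molecules, save where something else is named.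

Start with the endo path that bonds the substituted carbons. The two forming bonds have made 30% of their change in bond order on average at the transition state of the endo substituted carbons bonded path. This path has a barrier on the endo substituted carbons bonded path of 6.7 kcal/mol in electronic energy above the separated molecules at ωB97M-V/def2-TZVP//B3LYP-D3(BJ)/def2-SVP in the gas phase.

Its exo partner makes the same two bonds. The two forming bonds have made 30% of their change in bond order on average at the transition state of the exo substituted carbons bonded path. In the calculation this path comes to a barrier on the exo substituted carbons bonded path of 6.0 kcal/mol in electronic energy above the separated molecules at ωB97M-V/def2-TZVP//B3LYP-D3(BJ)/def2-SVP in the gas phase.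

Now the other pairing, in its endo form. The two forming bonds have made 30% of their change in bond order on average at the transition state of the endo substituted carbons apart path. This path shows a barrier on the endo substituted carbons apart path of 7.4 kcal/mol in electronic energy above the separated molecules at ωB97M-V/def2-TZVP//B3LYP-D3(BJ)/def2-SVP in the gas phase.

The exo form of that pairing remains. The two forming bonds have made 30% of their change in bond order on average at the transition state of the exo substituted carbons apart path. The computed path has a barrier on the exo substituted carbons apart path of 5.9 kcal/mol in electronic energy above the separated molecules at ωB97M-V/def2-TZVP//B3LYP-D3(BJ)/def2-SVP in the gas phase.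

Does one path stand alone? The barrier in electronic energy above the separated molecules at ωB97M-V/def2-TZVP//B3LYP-D3(BJ)/def2-SVP in the gas phase of the exo substituted carbons apart path and that of the exo substituted carbons bonded path lie 0.1 kcal/mol apart, which counts as about the same. For this pair, the exo substituted carbons apart path and the exo substituted carbons bonded path lie too close to name a winner.

How do the endo paths stand beside these two? The barrier in electronic energy above the separated molecules at ωB97M-V/def2-TZVP//B3LYP-D3(BJ)/def2-SVP in the gas phase on the exo substituted carbons bonded path, 6.0 kcal/mol, and that on the endo substituted carbons bonded path, 6.7 kcal/mol, are about the same. The barrier in electronic energy above the separated molecules at ωB97M-V/def2-TZVP//B3LYP-D3(BJ)/def2-SVP in the gas phase on the endo substituted carbons bonded path, 6.7 kcal/mol, and that on the exo substituted carbons apart path, 5.9 kcal/mol, are about the same. From the exo substituted carbons apart path to the endo substituted carbons apart path the barrier in electronic energy above the separated molecules at ωB97M-V/def2-TZVP//B3LYP-D3(BJ)/def2-SVP in the gas phase goes up by 1.5 kcal/mol, from 5.9 kcal/mol to 7.4 kcal/mol. The series spans a range of 1.5 kcal/mol between the lowest and the highest value of the barrier in electronic energy above the separated molecules at ωB97M-V/def2-TZVP//B3LYP-D3(BJ)/def2-SVP in the gas phase in the series.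

Where on the way to the ring do these saddle points stand? The transition state is early in all four paths.

How evenly do the two new bonds grow in each path? In rising order of the synchronicity at the transition state: the exo substituted carbons bonded path, 0.67; the endo substituted carbons bonded path, 0.77, and the endo substituted carbons apart path, 0.81, and the exo substituted carbons apart path, 0.81, about the same.

On the exo path with the substituted carbons bonded, which new bond has come further? C2-C3 is further along than C1-C4 at the transition state of the exo substituted carbons bonded path.

What charge do the alkene carbons carry at the saddle point of the two exo paths? The bonded pairing has -0.30 e on C3 at the transition state of the exo substituted carbons bonded path and -0.12 e on C4. The other pairing has -0.30 e on C3 at the transition state of the exo substituted carbons apart path and -0.14 e on C4.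

What do the finished rings come to? The endo and exo paths with the substituted carbons bonded give a reaction energy on the endo substituted carbons bonded path of -57.3 kcal/mol in electronic energy between the separate, relaxed molecules of the two sides at ωB97M-V/def2-TZVP//B3LYP-D3(BJ)/def2-SVP in the gas phase and a reaction energy on the exo substituted carbons bonded path of -56.1 kcal/mol in electronic energy between the separate, relaxed molecules of the two sides at ωB97M-V/def2-TZVP//B3LYP-D3(BJ)/def2-SVP in the gas phase. Those with the substituted carbons apart give a reaction energy on the endo substituted carbons apart path of -56.8 kcal/mol in electronic energy between the separate, relaxed molecules of the two sides at ωB97M-V/def2-TZVP//B3LYP-D3(BJ)/def2-SVP in the gas phase and a reaction energy on the exo substituted carbons apart path of -56.9 kcal/mol in electronic energy between the separate, relaxed molecules of the two sides at ωB97M-V/def2-TZVP//B3LYP-D3(BJ)/def2-SVP in the gas phase.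

What of the two exo paths at the level of the geometries? The calculation there gives a barrier on the exo substituted carbons bonded path of 0.9 kcal/mol in electronic energy above the separated molecules at B3LYP-D3(BJ)/def2-SVP in the gas phase and a barrier on the exo substituted carbons apart path of 2.0 kcal/mol in electronic energy above the separated molecules at B3LYP-D3(BJ)/def2-SVP in the gas phase.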